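Let us start with what the drawing gives us. The 4-acetylphenyl member runs as `CC(=O)c1ccc([C:1](=O)[O:4]/[CH:9]=[CH:7]\[C:3](C)=[O:2])cc1>>CC(=O)c1ccc([C:1](=O)[O:2]/[C:3](C)=[CH:7]\[CH:9]=[O:4])cc1`. The propyl member has the same skeleton with a propyl group in place of the ring, `CCC[C:1](=O)[O:4]/[CH:9]=[CH:7]\[C:3](C)=[O:2]`. In both, an acyl group sits on the enol oxygen O4, and the chain C9, C7, C3 links O4 to the ketone oxygen O2. C3 carries a methyl group. The acyl carbon C1 moves across: O2-C1 forms and O4-C1 breaks. Along the chain, C9-O4 rises to a double bond and C3-C7 rises to a double bond; O2-C3 drops to a single bond and C7-C9 drops to a single bond. The one thing we change is the group on C1, the very atom at which one bond forms and another breaks.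

What should that group do? The forecaster pictured C1 as a roughly tetrahedral centre bound partly to both oxygens at the transition state. It reasoned that the group on C1 would govern how easily that centre would form. The forecaster expected the propyl group to do little to that centre either way. It expected the 4-acetylphenyl group to pull in two directions. The ring should give up some conjugation with the carbonyl at a pyramidal C1, and that loss would raise the barrier. The para acetyl group should make C1 more electrophilic, and that pull would ease the attack by O2. The forecaster judged that the electrophilicity would outweigh the lost conjugation. It concluded that the 4-acetylphenyl member would have the lower barrier, and that the margin would be clear.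

Barriers are counted from the reactant at its lowest located minimum; unless something else is named they are given in electronic energy, in the gas phase, at ωB97M-V/def2-TZVP//B3LYP-D3(BJ)/def2-SVP. The blind forecast that the 4-acetylphenyl member would have the lower barrier does not hold: the barrier in electronic energy above the reactant at its lowest located minimum at ωB97M-V/def2-TZVP//B3LYP-D3(BJ)/def2-SVP in the gas phase for the 4-acetylphenyl member, 20.0 kcal/mol, is higher than that for the propyl member, 17.0 kcal/mol. On the size of the gap, the blind forecast of 2.0 kcal/mol for the gap by which the 4-acetylphenyl member would lie below the other, both barriers taken in electronic energy above the reactant at its lowest located minimum at ωB97M-V/def2-TZVP//B3LYP-D3(BJ)/def2-SVP in the gas phase, came out 5.0 kcal/mol too large. With the group on C1 as the one thing changed, the barrier in electronic energy above the reactant at its lowest located minimum at ωB97M-V/def2-TZVP//B3LYP-D3(BJ)/def2-SVP in the gas phase of the propyl member lies 3.0 kcal/mol below that of the 4-acetylphenyl member.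

Now we look at each transition state, taking the bonds at C1 one at a time: O2-C1, the bond that forms, then O4-C1, the bond that breaks, and then the charges on O2, O4 and C1. Bond orders are Wiberg bond orders in the IAO basis and charges are IAO charges, at B3LYP-D3(BJ)/def2-SVP. The two members are about the same in the share of its change in bond order that O2-C1 has made, the share of its change in bond order that O4-C1 has made, the charge on O2, the charge on O4 and the charge on C1, all at the transition state. Along the path, the transition state is central in both members.

Next we go to where the step ends, the 4-acetylphenyl product `CC(=O)c1ccc([C:1](=O)[O:2]/[C:3](C)=[CH:7]\[CH:9]=[O:4])cc1` and the propyl product `CCC[C:1](=O)[O:2]/[C:3](C)=[CH:7]\[CH:9]=[O:4]`, with the acyl group now on O2. Setting each product beside its reactant, the reaction energy in electronic energy between the separate, relaxed molecules of the two sides at ωB97M-V/def2-TZVP//B3LYP-D3(BJ)/def2-SVP in the gas phase for the 4-acetylphenyl member, 5.4 kcal/mol, is higher than that for the propyl member, 2.3 kcal/mol. The level used for the geometries has its own pair of barriers: the barrier in electronic energy above the reactant at its lowest located minimum at B3LYP-D3(BJ)/def2-SVP in the gas phase for the 4-acetylphenyl member, 18.9 kcal/mol, is higher than that for the propyl member, 14.5 kcal/mol.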